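What exactly is "the barrier" of this step, when one saddle point can be quoted as so many different numbers?

Start with the drawing, before any energy: `CC(=O)O[C:5]1=[C:7](Cl)[C:6](=[O:8])[C:3](=[O:2])[O:1]1>>CC(=O)O[C:5]([C:7](Cl)=[C:6]=[O:8])=[O:1].[C-:3]#[O+:2]`. The reactant has a five-membered ring. C3 carries the carbonyl oxygen O2 and is bonded to the ring oxygen O1 and to C6. C6 carries the carbonyl oxygen O8 and stands next to C7, which bears the chlorine. C5 bears the acetoxy group. Two bonds break, O1-C3 and C3-C6, so C3 leaves with O2 as carbon monoxide. The step drawn here, read from left to right, is a loss of carbon monoxide from a furan-2,3-dione to an alpha-oxoketene.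

Before any calculation, what might you guess from these structures? The forecaster reasoned that two carbonyl carbons joined directly would make C3-C6 a weak link. The forecaster judged that a step of this sort would go on heating without a catalyst. For the balance, the forecaster reasoned that a very stable triple bond and a conjugated ketene would be gained, and that two sigma bonds and the ring conjugation would be lost. The forecaster concluded that the step should cost energy overall.

Now for the energies. The level is ωB97M-V/def2-TZVP//B3LYP-D3(BJ)/def2-SVP in the gas phase and the energies are given in electronic energy, unless something else is named; a barrier is counted from the reactant at its lowest located minimum. The calculation finds a 22.4 kcal/mol barrier in electronic energy above the reactant at its lowest located minimum at ωB97M-V/def2-TZVP//B3LYP-D3(BJ)/def2-SVP in the gas phase. The blind forecast of 32.0 kcal/mol for the barrier in electronic energy above the reactant at its lowest located minimum at ωB97M-V/def2-TZVP//B3LYP-D3(BJ)/def2-SVP in the gas phase was 9.6 kcal/mol too high.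

Zero-point energy comes next, and with it the saddle point stands at a 19.7 kcal/mol barrier in electronic energy with zero-point energy above the reactant at its lowest located minimum at ωB97M-V/def2-TZVP//B3LYP-D3(BJ)/def2-SVP in the gas phase. The enthalpy of activation is the heat content of the saddle point minus that of the reactant. For this step the calculation has a 20.4 kcal/mol barrier in enthalpy above the reactant at its lowest located minimum at ωB97M-V/def2-TZVP//B3LYP-D3(BJ)/def2-SVP in the gas phase. Free energy follows, and the harmonic treatment brings an 18.5 kcal/mol barrier in free energy (harmonic, 1 atm) above the reactant at its lowest located minimum at ωB97M-V/def2-TZVP//B3LYP-D3(BJ)/def2-SVP in the gas phase. Handling the low modes separately brings an 18.9 kcal/mol barrier in free energy (low modes after Grimme, 1 atm) above the reactant at its lowest located minimum at ωB97M-V/def2-TZVP//B3LYP-D3(BJ)/def2-SVP in the gas phase. The standard state is the remaining choice, with an 18.9 kcal/mol barrier in free energy (low modes after Grimme, 1 M) above the reactant at its lowest located minimum at ωB97M-V/def2-TZVP//B3LYP-D3(BJ)/def2-SVP in the gas phase.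

Now keep the geometries and change only the method. The barrier in electronic energy above the reactant at its lowest located minimum in the gas phase, always with the saddle point and the minima on both sides as optimised at B3LYP-D3(BJ)/def2-SVP, comes to 22.8 kcal/mol at B3LYP-D3(BJ)/def2-SVP, 21.5 kcal/mol at B3LYP-D3(BJ)/6-31G(d), 26.9 kcal/mol at PBE0-D3(BJ)/def2-TZVP, 24.3 kcal/mol at ωB97X-D/def2-TZVP and 22.4 kcal/mol at ωB97M-V/def2-TZVP.

A continuum solvent model comes at the end of this list. Going from the gas phase to the SMD (solvation model based on density) continuum model of acetonitrile at B3LYP-D3(BJ)/def2-SVP, in electronic energy, raises the barrier, counted from the reactant at its lowest located minimum, by 3.4 kcal/mol.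

That leaves the question of where the step leads. The path ends with a reaction energy in electronic energy between the minima at the two ends of the path at ωB97M-V/def2-TZVP//B3LYP-D3(BJ)/def2-SVP in the gas phase that comes to 7.7 kcal/mol. The blind forecast of 8.0 kcal/mol for the reaction energy in electronic energy between the separate, relaxed molecules of the two sides at ωB97M-V/def2-TZVP//B3LYP-D3(BJ)/def2-SVP in the gas phase was 0.8 kcal/mol too low, which counts as a hit.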